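Bonds to make and break in this one, straight from the drawing: `C[c:11]1[n:5][n:6][cH:4][n:3][n:7]1.COC[C:1]#[CH:8]>>COC[C:1]1=[CH:8][C@H:4]2[N:6]=[N:5][C@:11]1(C)[N:7]=[N:3]2`. The step drawn here, read from left to right, is a Diels-Alder reaction of an azine with an alkyne. New on the product side are C11-C1 and C4-C8, and nothing is drawn as cut outright. Two molecules stand on the left. The azine is a six-membered ring of four nitrogens and two carbons, with the nitrogens paired as N5-N6 and N7-N3, and with C11 and C4 across the ring from each other. The alkyne is an open chain whose triple bond runs C1-C8. One molecule stands on the right: a bicyclic compound with C4 and C11 as bridgeheads and three two-atom bridges between them. C1-C8 is a double bond there and makes up one bridge. C11-N5, C11-N7, N3-C4 and N6-C4 each drop to a single bond. N5-N6 and N7-N3 each rise to a double bond, and these two are the other bridges. At the reacting atoms, C11 carries a methyl group, C4 a hydrogen, C8 a hydrogen, and C1 a methoxymethyl group. The energies are electronic, in the gas phase; one set of geometries, optimised at B3LYP-D3(BJ)/def2-SVP, serves both levels; reaction energies are differences between the separate, relaxed molecules of the two sides. At B3LYP-D3(BJ)/def2-SVP this step's reaction energy is -43.2 kcal/mol; at B3LYP-D3(BJ)/def2-TZVP it is -37.0 kcal/mol; that is a shift of +6.2 kcal/mol. For this class (182 counted steps), shifts run from +4.1 kcal/mol to +6.1 kcal/mol in eight cases of ten, with a median of +5.2 kcal/mol; this step, one of those counted, lies over that span. Given a further step of the class, the reaction energy at B3LYP-D3(BJ)/def2-TZVP is estimated as the one at B3LYP-D3(BJ)/def2-SVP plus 5.2 kcal/mol, allowing 1.1 kcal/mol (how far that span reaches from its median); the margin tells how well the one level can stand in for the other in this class, not how accurate either is. Applied to this step, the rule turns -43.2 kcal/mol into -38.0 kcal/mol (plus 5.2 kcal/mol); the calculation at B3LYP-D3(BJ)/def2-TZVP has -37.0 kcal/mol, 1.0 kcal/mol away, inside the margin; if the 5.2 kcal/mol is left out, the gap comes to 6.2 kcal/mol; a step beyond the span's end nearer the median can still lie inside the margin, which is the span's longer side.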